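What sits on and next to the reacting atoms in `CC[C:3](/[CH:9]=[N:6]/C(OC)OC)=[N+:1]=[N-:5]>>CC[c:3]1[cH:9][n:6](C(OC)OC)[n:5][n:1]1`? C3 carries an ethyl group and is joined to C9, which bears one hydrogen. The diazo unit stands on C3, with a formal positive charge on N1 and a formal negative charge on N5, the terminal nitrogen. C9 is doubly bonded to N6, and N6 carries a dimethoxymethyl group: one carbon with one hydrogen and two methoxy groups.

The step drawn here, read from left to right, is a ring closure of an alpha-diazoimine to a 1,2,3-triazole.

Which two atoms come to be joined? The open chain runs N5, N1, C3, C9, N6, and its two ends are N5 and N6. N6-N5 forms, and it is the one new bond of the drawing.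

Which other bonds does the drawing change? C9-C3 rises to a double bond, and N6-C9 and C3-N1 each drop to a single bond.

What is new in the product? A five-membered ring now holds C3, C9, N6, N5 and N1. The formal charges on N1 and N5 are gone, and N6 now bears C9, N5 and the dimethoxymethyl group.

Both barriers are electronic energies in the gas phase, counted from the reactant at its lowest located minimum, on geometries from B3LYP-D3(BJ)/def2-SVP.

-3.1 kcal/mol: by so much this step's barrier moves from M06-2X/def2-TZVP, 12.7 kcal/mol, to ωB97M-V/def2-TZVP, 9.6 kcal/mol.

The median move among 92 steps of its class computed alike is -2.4 kcal/mol; eight of ten moves range from -3.0 kcal/mol to -2.0 kcal/mol: this step lies under the lower end of that span.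

Take the barrier at M06-2X/def2-TZVP of a next step computed alike and add the median of its class; the barrier at ωB97M-V/def2-TZVP should lie within 0.6 kcal/mol of that: eight of ten or more of the counted steps lay inside.

Left as they are, this step's two barriers are 3.1 kcal/mol apart; adding the median gives 10.3 kcal/mol and leaves 0.7 kcal/mol: outside the allowance.

This step does not belong to the 92 steps counted.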